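Let us start from what is drawn on the board: `[N-:8]=[N+:2]=[O:9].COC(=O)[C:5](NC(C)=O)=[CH2:3]>>COC(=O)[C@:5]1(NC(C)=O)[O:9][N:2]=[N:8][CH2:3]1`. On the alkene, C5 carries two groups, a methyl ester group and an acetylamino group, and its neighbour C3 is a methylene end with two hydrogens and no substituent. In nitrous oxide, N2 stands in the middle of the chain, joined to the terminal nitrogen N8 on one side and to O9 on the other. Each end of that chain has only N2 as its neighbour. Now we read the right-hand side. O9 sits on C5, next to both groups, and N8 sits on C3, so the two ends of the chain have bridged the two alkene carbons. Two bonds form, O9-C5 and N8-C3, and a ring of five atoms closes: C5, O9, N2, N8 and C3. C5-C3 drops to a single bond. O9-N2 drops to a single bond.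

As drawn, from left to right, this step is a 1,3-dipolar cycloaddition of nitrous oxide to an alkene.

The drawings leave the path itself open, and we need our terms for it. For the numbers, what follows is electronic energy at B3LYP-D3(BJ)/def2-SVP in the gas phase wherever nothing else is named, with each barrier counted from the complex of the two partners. Bond orders are Wiberg bond orders in the IAO basis and charges are IAO charges.

We begin with the pair O9 and C5 and the pair N8 and C3, the atoms that must come to be bonded. Where on the path does the transition state lie? The transition state comes at 38% of the stretch of the path in which the bonds change. Judged by how far the bond changes have come, the transition state is early. At that saddle point the two pairs are the atoms to read: 38% into the stretch of the path in which the bonds change, the electronic energy at B3LYP-D3(BJ)/def2-SVP in the gas phase stands at 26.0 kcal/mol above the complex of the two partners; O9-C5 is 2.30 Å long (bond order 0.20), N8-C3 is 1.86 Å long (0.53). The climb comes out as a barrier of 26.0 kcal/mol in electronic energy above the complex of the two partners at B3LYP-D3(BJ)/def2-SVP in the gas phase. Beside it stands a barrier of 31.7 kcal/mol in electronic energy above the complex of the two partners at ωB97M-V/def2-TZVP//B3LYP-D3(BJ)/def2-SVP in the gas phase.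

We now hold the two new bonds against each other, O9-C5 at the carbon with the two groups and N8-C3 at the methylene end. Which of them has come further at this point? At the transition state, O9-C5 is less advanced than N8-C3. And over the path as a whole, do they change together or one after the other? Along the path O9-C5 lags behind N8-C3. Where does each of them reach its midpoint? N8-C3 is half changed at 37% of the stretch of the path in which the bonds change, and O9-C5 is half changed at 68% of that stretch. Along the path the bonds change in one stage.

We go back to the same atoms, O9 and C5 with N8 and C3: 96% into the stretch of the path in which the bonds change, the electronic energy at B3LYP-D3(BJ)/def2-SVP in the gas phase stands at 7.7 kcal/mol above the complex of the two partners; O9-C5 is 1.57 Å long (bond order 0.78), N8-C3 is 1.48 Å long (0.98). At 96% of that stretch the path is not yet at its end: the energy there lies 5.0 kcal/mol above the minimum at the product end of the path. The calculation gives the step a 2.7 kcal/mol reaction energy in electronic energy between the minima at the two ends of the path at B3LYP-D3(BJ)/def2-SVP in the gas phase. This step's reaction energy is better taken from ωB97M-V/def2-TZVP, which on the same geometries gives -5.2 kcal/mol. In electronic energy the step is therefore downhill, not uphill.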